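`CC[C:1](C)=[N+:8]=[N-:2].CO[C:4]#[C:9]C`

Notes to self on this cycloaddition. The ring in which the bonds change has five atoms: C1, N8, N2, C4 and C9. Three of them come from the diazo compound `CC[C:1](C)=[N+:8]=[N-:2]`, where C1 carries an ethyl and a methyl group, N8 is the middle nitrogen with the formal positive charge, and N2 is the terminal nitrogen with the formal negative charge. The other two come from the alkyne `CO[C:4]#[C:9]C`, where C4 carries the methoxy group and C9 a methyl group. The product is `CC[C@:1]1(C)[N:8]=[N:2][C:4](OC)=[C:9]1C`, a five-membered ring as drawn.

Reading the drawings side by side: C1-C9 forms and N2-C4 forms. C1-N8 drops to a single bond, and the triple bond C9-C4 is drawn as a double bond in the product. So carbon joins carbon, and the terminal nitrogen joins the carbon that bears the methoxy group. C1 ends up with four different neighbours and is a stereocentre in the product.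

Questions to carry along the path. Does the path pass through an intermediate? Where on the path does the transition state lie, and how high is it? How far has each of the two new bonds come at a given point?

Conventions, so that I can reread this later: the bond orders are of Wiberg's kind, in the IAO basis, and energies are given in electronic energy at B3LYP-D3(BJ)/def2-SVP in the gas phase, unless something else is named, and a barrier is counted from the complex of the two partners.

On the shape of the profile, the path runs in one stage. For the position of the saddle point, the transition state lies at 28% of the stretch of the path in which the bonds change, and judged by how far the bond changes have come, the transition state is early. For its height, the path's own level gives a barrier in electronic energy above the complex of the two partners at B3LYP-D3(BJ)/def2-SVP in the gas phase that comes to 17.2 kcal/mol. The single-point check on the same geometry yields a barrier in electronic energy above the complex of the two partners at ωB97M-V/def2-TZVP//B3LYP-D3(BJ)/def2-SVP in the gas phase that comes to 18.8 kcal/mol.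

Now walk past the saddle point toward the product and look at the two gaps that have to close, the carbon-carbon one and the nitrogen-carbon one. Here is what the molecule looks like in the middle region: 48% into the stretch of the path in which the bonds change, the electronic energy at B3LYP-D3(BJ)/def2-SVP in the gas phase stands at 9.3 kcal/mol above the complex of the two partners; C1-C9 is 2.10 Å long (bond order 0.56), N2-C4 is 2.14 Å long (0.48).

Where does each new bond pass its own midpoint? In the calculation, C1-C9 reaches half of its change at 45% of the stretch of the path in which the bonds change, while N2-C4 reaches half of its change at 54% of that stretch.

What remains is the product end of the stretch. The things to check there are whether the two new contacts have reached the lengths of ordinary single bonds in a ring, and where the energy stands relative to the starting complex. At that end of the path, 96% into the stretch of the path in which the bonds change, the electronic energy at B3LYP-D3(BJ)/def2-SVP in the gas phase stands at 48.5 kcal/mol below the complex of the two partners; C1-C9 is 1.58 Å long (bond order 0.96), N2-C4 is 1.57 Å long (0.96).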